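I start with the drawing. `C[C:11]1=[C:4](C=O)[C@H:9]2[CH:7]=[CH:10][C@:5]1(C(F)(F)F)[C:1](=O)[O:2]2` has a six-membered carbon ring with a bridge across it. C11 carries a methyl group and C4 carries a formyl group, and these two ring atoms share a double bond. C5 carries the trifluoromethyl group. C9 carries one hydrogen. C10 and C7 share the other ring double bond and link C5 to C9 on the far side. The bridge has two atoms: C1, with its carbonyl oxygen, sits on C5, and O2 sits on C9. So the trifluoromethyl group stands on a reacting atom, and the formyl group stands on C4, right next to C9.

Now I mark the change. C5-C1 breaks. C9-O2 breaks. O2-C1 gains double-bond character. The bridge leaves as `O=C=O`. The carbon ring stays and ends as `C[c:11]1[c:4](C=O)[cH:9][cH:7][cH:10][c:5]1C(F)(F)F`, with the methyl group on C11 between the other two substituents.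

I have one set of geometries. The saddle point and the minima on both sides were optimised at B3LYP-D3(BJ)/def2-SVP. Every other level is a single point on those geometries.

Three questions are open. How high is the saddle point? What does the whole step come to? How far do these numbers differ from level to level?

I need a convention, and I settle it now: barriers are counted from the reactant at its lowest located minimum; unless something else is named they are given in electronic energy, in the gas phase, at B3LYP-D3(BJ)/def2-SVP. The calculation finds a barrier in electronic energy above the reactant at its lowest located minimum at B3LYP-D3(BJ)/def2-SVP in the gas phase that comes to 16.4 kcal/mol. For the whole step I take a reaction energy in electronic energy between the separate, relaxed molecules of the two sides at B3LYP-D3(BJ)/def2-SVP in the gas phase that comes to -45.0 kcal/mol.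

Now I turn to the next level. I ask the same two questions there. On those geometries I get a barrier in electronic energy above the reactant at its lowest located minimum at M06-2X/6-31G(d)//B3LYP-D3(BJ)/def2-SVP in the gas phase that comes to 22.3 kcal/mol. The whole step carries a reaction energy in electronic energy between the separate, relaxed molecules of the two sides at M06-2X/6-31G(d)//B3LYP-D3(BJ)/def2-SVP in the gas phase that comes to -39.2 kcal/mol. Now the shift against the geometry's own level. In electronic energy in the gas phase, the change from B3LYP-D3(BJ)/def2-SVP to M06-2X/6-31G(d)//B3LYP-D3(BJ)/def2-SVP raises the barrier, counted from the reactant at its lowest located minimum, by 5.9 kcal/mol.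

One level remains. Again I start with the saddle point. On the same geometries I note a barrier in electronic energy above the reactant at its lowest located minimum at ωB97X-D/6-311+G(d,p)//B3LYP-D3(BJ)/def2-SVP in the gas phase that comes to 20.3 kcal/mol. For the whole step I write down a reaction energy in electronic energy between the separate, relaxed molecules of the two sides at ωB97X-D/6-311+G(d,p)//B3LYP-D3(BJ)/def2-SVP in the gas phase that comes to -46.2 kcal/mol. I close with the shift for this level. In electronic energy in the gas phase, the change from B3LYP-D3(BJ)/def2-SVP to ωB97X-D/6-311+G(d,p)//B3LYP-D3(BJ)/def2-SVP raises the barrier, counted from the reactant at its lowest located minimum, by 3.9 kcal/mol.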